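`O=[C:9](NO)[CH2:6][OH:1]`

Which of C9-H1, O1-H1 and C6-C9 have to be made, and which broken, in `O=[C:9](NO)[CH2:6][OH:1]>>[O:1]=[CH2:6].O=[CH:9]NO`?

The steps classed with this one are steps that start from one molecule, taken from two public data sets and computed anew; they share one pattern of bonds with it: a carbon-hydrogen bond forms, a carbon-carbon bond breaks, a hydrogen-oxygen bond breaks and a carbon-oxygen single bond becomes a double bond. Membership goes by the changing bonds and by which of them share an atom, not by what else the molecule bears; the largest member has 10 non-hydrogen atoms.

What does the reactant hold at these atoms? The reactant `O=[C:9](NO)[CH2:6][OH:1]` is a single open chain. C9 is a carbonyl carbon: it bears a doubly bonded oxygen and the nitrogen of a hydroxyamino group, and its third bond runs to C6. C6 is a methylene carbon with two hydrogens, and it bears O1. O1 is a hydroxyl oxygen, and its hydrogen is H1.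

Which bonds change? O1-H1 breaks and C9-H1 forms, which hands H1 from oxygen to carbon. C6-C9 breaks, and the one chain comes apart into two molecules. At the saddle point, H1, O1, C6 and C9 form a ring of four atoms.

What is new in the products? C6-O1 rises to a double bond, and that gives formaldehyde, `[CH2:6]=[O:1]`. In `O=[CH:9]NO`, C9 is a formyl carbon, with the former H1 in the place that C6 held.

Both barriers count from the minimum at the reactant end of the path, at B3LYP-D3(BJ)/def2-SVP in the gas phase, with geometries and harmonic frequencies of that level; in this class one molecule passes through the saddle point. At absolute zero the vibrations still hold energy, the zero-point energy; its change up to the saddle point corrects the electronic barrier. This step's barrier is 97.7 kcal/mol in electronic energy and 92.1 kcal/mol with zero-point energy: a correction of -5.6 kcal/mol. Counted over 191 of the class's steps, the correction has a median of -4.9 kcal/mol; the middle four fifths reach from -5.7 kcal/mol to -3.9 kcal/mol; the step told here lies inside that range. For a further step of the class: its electronic barrier less 4.9 kcal/mol, margin 1.0 kcal/mol: enough in at least four of five counted steps. Applied here the rule yields 92.8 kcal/mol, the calculation 92.1 kcal/mol; that leaves 0.7 kcal/mol, which is inside the margin.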